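The forecaster thought first of a shift of electrons running around a ring. The drawing behind that thought is `CC(=O)OC[C:9]#[C:2][C@@H:1](C)[O:4][CH:6]=[CH2:3]>>CC(=O)OC[C:9]([CH2:3][CH:6]=[O:4])=[C:2]=[CH:1]C`.

Read the left side. O4 carries a vinyl group, made of C6 and C3, and it is also bonded to C1. C1 bears a methyl group and a hydrogen, and it is joined to the alkyne carbon C2. At the other end of the triple bond, C9 bears the acetoxymethyl group. Count from C3 through C6, O4, C1 and C2 to C9, and there are six atoms in the chain. On the right side, C3 is bonded to C9, C6 is an aldehyde carbon with O4 as its oxygen, and C9, C2 and C1 make up an allene. So C3-C9 forms and O4-C1 breaks. C6-O4 rises to a double bond, and C3-C6 drops to a single bond. C1-C2 rises to a double bond, and C2-C9 goes from triple to double.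

The step drawn here, read from left to right, is a propargyl Claisen-type [3,3]-sigmatropic rearrangement to an allene.

In the computed transition state, the group on the carbon losing its bond to oxygen is pseudo-equatorial: seen along the breaking bond, it lies farther than that carbon's hydrogen from the carbon beyond the oxygen; the pseudo-axial arrangement was not computed, so this barrier is that of the pseudo-equatorial arrangement alone and is not shown to be the reaction's lowest.

The forecaster reasoned that both bond changes would run in one step. The forecaster thought the methyl on C1 should lower the barrier a little, since that carbon would take on some positive character. The acetoxymethyl group on C9 was thought to do little either way. The forecaster argued that forming a bond to an alkyne carbon and making an allene would slow the shift compared with the ordinary allyl case. From these points the forecaster reasoned its way to one figure for the barrier. The forecaster reasoned that the breaking O4-C1 bond should be more advanced than the forming C3-C9 bond, since oxygen would stabilize the partial charge. The forecaster guessed one distance for each of these two bonds from that. The forecaster reasoned that the reaction would release energy through its strong carbonyl bond, yet it judged both bonds to be about equally far along, and it concluded that the transition state would be central.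

Now the calculation. Unless something else is named, an energy here is an electronic energy at ωB97M-V/def2-TZVP on geometries from B3LYP-D3(BJ)/def2-SVP in the gas phase, and a barrier is counted from the reactant at its lowest located minimum.

How high is the climb? The calculation arrives at a barrier in electronic energy above the reactant at its lowest located minimum at ωB97M-V/def2-TZVP//B3LYP-D3(BJ)/def2-SVP in the gas phase that comes to 30.7 kcal/mol. The blind forecast of 29.0 kcal/mol for the barrier in electronic energy above the reactant at its lowest located minimum at ωB97M-V/def2-TZVP//B3LYP-D3(BJ)/def2-SVP in the gas phase was 1.7 kcal/mol too low, which counts as a hit.

Between the two sides of the arrow stands a reaction energy of -21.5 kcal/mol in electronic energy between the separate, relaxed molecules of the two sides at ωB97M-V/def2-TZVP//B3LYP-D3(BJ)/def2-SVP in the gas phase.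

The breaking bond comes next. The optimised structures have O4-C1 measuring 1.43 Å at the reactant end of the path and O4-C1 measuring 1.79 Å at the transition state. The forecast of 1.90 Å for O4-C1 was 0.11 Å too long, which counts as a hit.

Then the new bond. Along the path stand C3-C9 measuring 1.52 Å at the product end of the path and C3-C9 measuring 2.21 Å at the transition state. The forecast of 2.25 Å for C3-C9 was 0.04 Å too long, which counts as a hit.

What do the bonds look like at the saddle point? The bond orders are of Wiberg's kind, in the IAO basis and the charges are IAO charges, at B3LYP-D3(BJ)/def2-SVP. The two bonds that the drawing makes and breaks carry a C3-C9 bond order of 0.32 at the transition state and an O4-C1 bond order of 0.51. On the side of the aldehyde, the computed structure has a C6-O4 bond order of 1.34 and a C3-C6 bond order of 1.53. On the side of the allene, it has a C1-C2 bond order of 1.32 and a C2-C9 bond order of 2.38.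

Now the two ends of the new bond. C3 carries -0.37 e on C3 at the reactant end of the path and -0.33 e on C3 at the transition state. C9 carries -0.05 e on C9 at the reactant end of the path and -0.01 e on C9 at the transition state.

How far has the step come at its top? C3-C9 stands at 32% of its change in bond order. O4-C1 stands at 44% of its change in bond order. The two forming and breaking bonds have made 38% of their change in bond order on average, with a synchronicity of 0.84 at the transition state.

The path has a single stage. The blind forecast that the transition state would be central does not hold: this is an early transition state.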